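`COc1ccc([C:1](=[O:2])[Si:4](C)(C)C)cc1`

Si4-C1 has to break, Si4-O2 has to form and C1-O2 drops to a single bond in this drawn step: `COc1ccc([C:1](=[O:2])[Si:4](C)(C)C)cc1>>COc1ccc([C:1][O:2][Si:4](C)(C)C)cc1`.

The step drawn here, read from left to right, is a 1,2-shift of silicon from carbon to oxygen in an acylsilane.

Take the left-hand molecule atom by atom. Its one ring is a benzene ring, and that ring carries two groups para to each other: a methoxy group and the carbonyl carbon C1. The methoxy oxygen is a different atom from O2 and has no label. C1 has three partners as drawn: a ring carbon, O2 through a double bond, and Si4. It carries no hydrogen. Si4 has four partners: C1 and three methyl groups. O2 is bonded to C1 alone. O2 and Si4 are both attached to C1, so the new bond links two atoms that share a neighbour. Each side of the drawing holds one molecule, with no reagent or catalyst beside it, and the drawing puts no formal charge on any atom on either side. The benzene ring, the methoxy group and the three methyl groups on Si4 appear among none of the changing bonds, and the bond from C1 to its ring carbon stands on both sides.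

What is new in the product is the Si4-O2 bond. O2 now bears C1 and Si4 through two single bonds, Si4 bears O2 and the three methyl groups, and C1 bears two bonds as drawn, one to its ring carbon and one to O2.

B3LYP-D3(BJ)/def2-SVP, gas phase, for energies, geometries and harmonic frequencies alike; in this class one molecule passes through the saddle point, and both barriers count from the reactant at its lowest located minimum.

Vibrations keep half a quantum each even at absolute zero: the zero-point energy; its change on the way to the saddle point goes into the barrier.

This reaction's barrier: 34.1 kcal/mol in electronic energy, 33.1 kcal/mol with zero-point energy; the correction is -1.0 kcal/mol.

In the 81 reactions counted for this class the median correction is -0.7 kcal/mol, four in five from -1.1 kcal/mol to -0.4 kcal/mol.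

Among these reactions a correction of -0.7 kcal/mol brought the electronic barrier to the one with zero-point energy, within a margin of 0.4 kcal/mol, in at least four cases in five.

For this reaction the median correction gives 33.4 kcal/mol, the computed barrier 33.1 kcal/mol: a gap of 0.3 kcal/mol, inside the margin.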